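`O=C1OC(c2cc[c:3]([I:1])cc2)=C/C1=C\c1ccccc1.[Cu:2]<-1(<-[n]2ccc(C(C)(C)C)cc2-c2[n]1ccc(c2)C(C)(C)C)[N:4]1C(=O)CCC1`

Pyridine rings and a five-membered lactam ring sit next to the metal, each through a nitrogen, and the lactam nitrogen carries the label N4. Here is the step, with the aryl iodide drawn first and the copper complex after it: `O=C1OC(c2cc[c:3]([I:1])cc2)=C/C1=C\c1ccccc1.[Cu:2]<-1(<-[n]2ccc(C(C)(C)C)cc2-c2[n]1ccc(c2)C(C)(C)C)[N:4]1C(=O)CCC1>>[Cu:2]<-1([c:3]2ccc(C3=C/C(C(=O)O3)=C\c3ccccc3)cc2)([N:4]2C(=O)CCC2)([I:1])<-[n]2ccc(C(C)(C)C)cc2-c2cc(cc[n]12)C(C)(C)C`. In the starting complex Cu2 carries di-tert-butylbipyridine and a deprotonated pyrrolidinone. The partner is a para-substituted iodobenzene: carbon C3 carries iodine I1, and the opposite ring carbon carries a five-membered unsaturated lactone. That lactone holds the aryl ring on the carbon beside its ring oxygen, and it has a benzylidene group on the carbon beside its carbonyl. The step is the cleavage of an aryl-halogen bond at a neutral copper complex, an oxidative addition. As the drawing has it, Cu2-C3 and Cu2-I1 form, and C3-I1 breaks. The geometries and energies rest on OrbMol v2, which is a neural network potential. The lactone, the benzylidene group and the tert-butyl groups ride along unchanged in the drawing.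

The drawing leaves several things open. Are the partners separate or already one unit at the start? Does the iodine sit on copper before the step begins? Which spin state applies? How far has the carbon-iodine cleavage gone at the saddle point? What does the step cost in energy?

The two drawn molecules form one complex at the start. At the start the aryl halide lies beside the complex and is not bound to Cu2, so the barrier holds its whole approach. All three points were computed with paired spins, as a singlet.

Take the breaking bond first. At the saddle point C3-I1 comes to 2.40 Å; it is 2.09 Å in the first minimum and 3.04 Å in the second minimum. Next come the new contacts to the metal. At the saddle point Cu2-C3 is 2.06 Å, in the second minimum 1.90 Å. Cu2-I1 is 2.54 Å at the saddle point and 2.49 Å in the second minimum. The angles at the metal complete the picture. At the saddle point the angle C3-Cu2-I1 is 62°, in the second minimum 86°. The angle N4-Cu2-C3 is 93° at the transition state and 84° in the second minimum. The lactam stays on the metal throughout. Cu2-N4 runs from 1.97 Å in the transition state to 1.89 Å in the second minimum.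

Now the energies. OrbMol v2 imitates ωB97M-V/def2-TZVPD, and a small network taught at that level on like steps corrected its electronic energies. The electronic energies hold no zero-point energy. The zero is the starting minimum, in gas-phase electronic energy. The step carries a barrier that comes to 27.6 kcal/mol. One arrangement and conformer of the partners was followed, and a lower one is not ruled out. The second minimum sits 21.2 kcal/mol above the first. That leaves a return barrier of 6.4 kcal/mol. Only this one step of the cycle was computed. One nitrogen of the chelating ligand is held only loosely by copper once this step has ended.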